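`C1CC([C:3]2=[CH:6][CH2:2][CH2:9]2)C1`

A cyclobutyl group sits on C3, one of the two alkene carbons of the cyclobutene ring, in `C1CC([C:3]2=[CH:6][CH2:2][CH2:9]2)C1>>C1CC([C:3]([CH:6]=[CH2:2])=[CH2:9])C1`. As drawn, from left to right, this step is an electrocyclic ring opening of a cyclobutene. The reactant `[CH:6]1=[C:3](C2CCC2)[CH2:9][CH2:2]1` consists of two four-membered rings joined by one single bond, and both rings are made of carbon alone, with eight carbon atoms and twelve hydrogens in the molecule. The ring that reacts is built from C3, C6, C2 and C9. Its double bond joins C3 and C6. C3 bears no hydrogen: its three neighbours are C6, C9 and the methine carbon of the cyclobutyl group. C6 bears one hydrogen and has C3 and C2 as its other neighbours. C2 and C9 are both methylene carbons, and the single bond between them is the ring bond that touches neither alkene carbon. C9 is attached to C3, and C2 is attached to C6. The two sides of the ring therefore differ: C9 stands next to the substituted alkene carbon, and C2 stands next to the unsubstituted one. The molecule holds no heteroatom and no formal charge. One bond breaks in this step, C9-C2, and no bond forms between atoms that were unbonded. C9-C3 rises to a double bond, C6-C2 rises to a double bond, and C3-C6 drops to a single bond. The cyclobutyl group keeps all of its bonds as drawn. With that the reacting ring is open: the product `[CH2:2]=[CH:6][C:3](=[CH2:9])C1CCC1` is a diene with methylene ends at C9 and C2, and the cyclobutyl group is carried on C3, an inner carbon of the chain. Electronic energies in the gas phase, barriers from the reactant at its lowest located minimum; both levels on geometries from B3LYP-D3(BJ)/def2-SVP. This step's barrier reads 36.6 kcal/mol at B3LYP-D3(BJ)/def2-SVP and 38.3 kcal/mol at ωB97M-V/def2-TZVP, a move by +1.7 kcal/mol. Of its class 208 steps are computed alike: for them that move has a median of +3.4 kcal/mol, and eight of ten lie between +1.7 kcal/mol and +4.7 kcal/mol: this step lies at the lower edge of that span. What to allow for on a next step of this class computed alike: 1.7 kcal/mol around the barrier at B3LYP-D3(BJ)/def2-SVP with the class's median added, as in eight of ten or more of these steps. Held against this step: the sum, 40.0 kcal/mol, lies 1.7 kcal/mol from the barrier at ωB97M-V/def2-TZVP, 38.3 kcal/mol: inside the allowance.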